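Look at the two molecules before anything else. The diene `CO[c:7]1[cH:8][cH:4]o[cH:2]1` is a five-membered ring with one ring oxygen, and that oxygen is bonded to both C2 and C4. C7 carries a methoxy group and sits next to C2. In the partner `[CH2:1]=[C:6](C)[N+](=O)[O-]`, C6 carries a methyl group and a nitro group, and C1 is a plain methylene end. Which bonds have to change? C4-C6 forms and C2-C1 forms. The reacting atoms make a ring of six at the transition state, which is endo. In the product `CO[C:7]1=[CH:8][C@@H:4]2O[C@H:2]1[CH2:1][C@:6]2(C)[N+](=O)[O-]` the ring oxygen bridges C2 and C4.

How high would you put the barrier from the drawing alone? The forecaster reasoned that the methoxy group feeds electron density toward C2, and that the nitro group leaves C1 short of it. It thought that joining these two ends should make the climb easier than for an unactivated pair. It expected the methyl group on C6 and the cost of giving up the cyclic conjugation of the diene to push the barrier back up somewhat. For the reaction energy, the forecaster argued that turning two pi bonds into two sigma bonds should pay well, but that the lost ring stabilisation and the bridged product would consume a good part of the gain.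

Now you need a convention: unless something else is named, an energy here is an electronic energy at ωB97M-V/def2-TZVP on geometries from B3LYP-D3(BJ)/def2-SVP in the gas phase, and a barrier is counted from the separated molecules. For this saddle point the calculation finds a 10.2 kcal/mol barrier in electronic energy above the separated molecules at ωB97M-V/def2-TZVP//B3LYP-D3(BJ)/def2-SVP in the gas phase. The blind forecast of 16.0 kcal/mol for the barrier in electronic energy above the separated molecules at ωB97M-V/def2-TZVP//B3LYP-D3(BJ)/def2-SVP in the gas phase lies 5.8 kcal/mol over the calculated value. The product side shows a reaction energy in electronic energy between the separate, relaxed molecules of the two sides at ωB97M-V/def2-TZVP//B3LYP-D3(BJ)/def2-SVP in the gas phase that comes to -23.3 kcal/mol. On the energy of the whole step, the blind forecast of -15.0 kcal/mol for the reaction energy in electronic energy between the separate, relaxed molecules of the two sides at ωB97M-V/def2-TZVP//B3LYP-D3(BJ)/def2-SVP in the gas phase lies 8.3 kcal/mol over the calculated value.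

Is that the barrier? It is one of several for the same saddle point. Change the kind of energy one rung at a time. With zero-point energy you have an 11.8 kcal/mol barrier in electronic energy with zero-point energy above the separated molecules at ωB97M-V/def2-TZVP//B3LYP-D3(BJ)/def2-SVP in the gas phase. The enthalpy version is an 11.2 kcal/mol barrier in enthalpy above the separated molecules at ωB97M-V/def2-TZVP//B3LYP-D3(BJ)/def2-SVP in the gas phase. Next comes a 25.5 kcal/mol barrier in free energy (harmonic, 1 atm) above the separated molecules at ωB97M-V/def2-TZVP//B3LYP-D3(BJ)/def2-SVP in the gas phase. What is the treatment of low modes after Grimme? Each vibration's entropy is placed between that of a harmonic oscillator and that of a free rotor, closer to the rotor the softer the vibration, while zero-point energy and enthalpy stay harmonic. Treated in this way, the result is a 25.6 kcal/mol barrier in free energy (low modes after Grimme, 1 atm) above the separated molecules at ωB97M-V/def2-TZVP//B3LYP-D3(BJ)/def2-SVP in the gas phase. Switch the standard state as well and you read a 23.7 kcal/mol barrier in free energy (low modes after Grimme, 1 M) above the separated molecules at ωB97M-V/def2-TZVP//B3LYP-D3(BJ)/def2-SVP in the gas phase.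

From where do you count? There is a second starting point for the same climb. Counting from it leaves you with a 15.7 kcal/mol barrier in electronic energy above the complex of the two partners at ωB97M-V/def2-TZVP//B3LYP-D3(BJ)/def2-SVP in the gas phase.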